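`Clc1ccc([C:1]#[N+:5][S-:9])cc1.C[C:6]#[CH:7]>>C[c:6]1[c:1](-c2ccc(Cl)cc2)[n:5][s:9][cH:7]1`

`Clc1ccc([C:1]#[N+:5][S-:9])cc1.Br[C:6]#[CH:7]>>Clc1ccc(-[c:1]2[n:5][s:9][cH:7][c:6]2Br)cc1`

One class holds both reactions shown: taken from left to right as drawn, either one is a 1,3-dipolar cycloaddition of a nitrile sulfide to an alkyne.

One group is changed between the two drawings: the methyl member carries a methyl group on C6, and the bromo member carries a bromine atom on C6. On the left-hand side of each reaction stand two separate molecules. One is the nitrile sulfide, with its para-chlorophenyl ring on C1 and the chain C1, N5, S9 drawn with a triple bond C1-N5, a positive charge on N5 and a negative charge on S9. The other is a terminal alkyne, with C6 triple-bonded to C7 and a hydrogen on C7. On the right-hand side of each stands one molecule, with a five-membered ring of C1, N5, S9, C7 and C6. Two new bonds close that ring, C1-C6 and S9-C7. Both triple bonds are gone: C1-N5 and C6-C7 are now ring bonds. The charges on N5 and S9 are gone as well. The changed group sits directly on an atom whose bonds change, on both sides. On the left-hand side that atom is an end of the alkyne; on the right-hand side it is the ring carbon bonded to C1 and to C7.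

The structures of reactants and products were optimised once, at B3LYP-D3(BJ)/def2-SVP, and their harmonic frequencies come from that level too; which member has the lower, that is the more negative, reaction energy is said only for differences above 1.0 kcal/mol; for both members the reaction energy is taken between the separate, relaxed molecules of the two sides, right-hand side less left-hand side; what is compared throughout is the reaction energy at B3LYP-D3(BJ)/def2-SVP in the gas phase; the zero-point-corrected energy of a molecule is its electronic energy together with what its harmonic vibrations hold at absolute zero.

In electronic energy, -77.2 kcal/mol is computed as the reaction energy of the methyl member, -83.5 kcal/mol as that of the bromo member, so that the bromo member lies 6.3 kcal/mol lower.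

The reaction energies in the zero-point-corrected energy are -72.7 kcal/mol (the methyl member) and -79.7 kcal/mol (the bromo member): the bromo member is lower in reaction energy by 7.0 kcal/mol.

The bromo member's reaction energy less the methyl member's equals the energy of an exchange on paper, in which the bromo member's reaction runs forwards and the methyl member's backwards.

The shifts from electronic energy to the zero-point-corrected energy are +4.5 kcal/mol (the methyl member) and +3.8 kcal/mol (the bromo member); with its sign, the difference is -6.3 kcal/mol before and -7.0 kcal/mol after the change, 0.7 kcal/mol apart.

Within the class (434 counted pairs from 325 reactions), signs aside, the median is 4.1 kcal/mol for a reaction energy's shift and 0.1 kcal/mol for a difference's change, and 0.3 kcal/mol bounds the change in eight pairs out of ten; a lower member can be named in electronic energy in 229 pairs: in the zero-point-corrected energy the same member is lower in 218, the other in none, and the call is too close in 11; this pair is one of the pairs counted for the class.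

If a further pair from the class is to be judged, estimate the difference in the zero-point-corrected energy by the one in electronic energy; eight times out of ten the two lie within 0.3 kcal/mol; the ranking is kept in 218 of 229 ranked pairs; single reaction energies are shifted at least twice as much, 4.1 kcal/mol against 0.1 kcal/mol in the median; the 0.3 kcal/mol reflects how the differences scatter, not how accurate the harmonic treatment is.

The rule, applied to this pair, misses by 0.7 kcal/mol, outside the 0.3 kcal/mol allowed; in electronic energy as in the zero-point-corrected energy, the lower reaction energy belongs to the bromo member.

How often such an estimate holds was counted on some computed cases of the class; for further cases it may hold less often.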